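On seeing `C#CC#N` and `[C-]#[N+]C#C` side by side, the forecaster pictured the ethynyl carbon sliding sideways along the cyano unit. It expected a bridged arrangement at the top of the path, with the migrating carbon held by both atoms of that unit at once.

What do the drawn structures themselves say? In the labelled reaction `C#[C:3][C:2]#[N:1]>>C#[C:3][N+:1]#[C-:2]` the ethynyl carbon C3 is joined to the cyano carbon C2 on the left and to the nitrogen N1 on the right. C3-C2 breaks. C3-N1 forms. The three reacting atoms make a three-membered ring at the transition state, and the product carries a formal positive charge on N1 and a formal negative charge on C2.

How high should the climb be? The forecaster reasoned that the ethynyl group would do nothing to stabilise the nitrogen of the product. It thought that the bridged geometry would hold the two fragments by a weak and partly ionic interaction. The forecaster concluded that the cost should be that of giving up a strong bond to C3 while getting only a partial bond to nitrogen in return.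

Where along the path should the saddle point lie? The forecaster judged the product to be the less stable isomer, so it expected a transition state closer in character to the product. C3 should therefore stand somewhat nearer to N1 than to C2. The forecaster expected both distances to be stretched beyond ordinary single bonds, yet it thought that neither contact would be completely open.

Now the geometry of the calculation. It starts from C3-C2 at 1.38 Å at the reactant end of the path and finishes with C3-N1 at 1.31 Å at the product end of the path. Between these ends, the path has a single stage. At the saddle point the calculation gives lengths of 1.68 Å for C3-N1 and 1.50 Å for C3-C2 at the transition state, and the structure has a single imaginary frequency of 433i cm-1. As for the motion in that mode, C3-N1 makes up 92% of the stretching of the two forming and breaking bonds in the imaginary mode.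

How far have the bonds changed there? For what comes next, the charges are IAO charges and the bond orders are of Wiberg's kind, in the IAO basis, at B3LYP-D3(BJ)/def2-SVP. The calculation gives C3-N1 with a bond order of 0.49 at the transition state and C3-C2 with a bond order of 0.85, and the cyano unit itself shows C2-N1 with a bond order of 2.27. Counted as progress, on average the two forming and breaking bonds stand at 34% of their change in bond order. The same analysis yields a synchronicity of 0.83 at the transition state.

What happens to the charges? The calculation finds a charge of 0.13 e on C2 at the reactant end of the path and a charge of -0.18 e on N1. At the saddle point it finds a charge of 0.01 e on C2 at the transition state and a charge of -0.10 e on N1.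

Then the energies. As a convention, the level is ωB97M-V/def2-TZVP//B3LYP-D3(BJ)/def2-SVP in the gas phase and the energies are given in electronic energy, unless something else is named; a barrier is counted from the minimum at the reactant end of the path. The calculation gives a barrier of 62.7 kcal/mol in electronic energy above the minimum at the reactant end of the path at ωB97M-V/def2-TZVP//B3LYP-D3(BJ)/def2-SVP in the gas phase. For the whole step it gives a reaction energy of 24.2 kcal/mol in electronic energy between the minima at the two ends of the path at ωB97M-V/def2-TZVP//B3LYP-D3(BJ)/def2-SVP in the gas phase.

The guesses can now be taken one at a time. On the climb: the blind forecast of 58.0 kcal/mol for the barrier in electronic energy above the minimum at the reactant end of the path at ωB97M-V/def2-TZVP//B3LYP-D3(BJ)/def2-SVP in the gas phase came out 4.7 kcal/mol too low. On the forming bond: the blind forecast of 1.80 Å for C3-N1 at the transition state came out 0.12 Å too long, which counts as a hit. On the breaking bond: the forecast of 1.90 Å for C3-C2 came out 0.40 Å too long. On the place of the saddle point along the path: the blind forecast that the transition state would be late does not hold: the transition state is early.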